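What has to break and what has to form in `O=[C:9]1[CH:8]=[C:1](C(F)(F)F)[C@@H:6]1C1OCCO1>>O=[C:9]=[CH:8]/[C:1](C(F)(F)F)=[CH:6]\C1OCCO1`: C9-C6 breaks, and no new bond forms. Around the ring the drawing shifts as well: C9-C8 rises to a double bond, C1-C6 rises to a double bond, and C8-C1 drops to a single bond. Note to self: read the substitution off the drawing before anything else. The ring as drawn has four carbons. C9 bears the carbonyl oxygen, C8 a hydrogen, C1 the trifluoromethyl group, and C6 a hydrogen plus the group that varies.

Now the one change. The first member is `O=[C:9]1[CH:8]=[C:1](C(F)(F)F)[C@@H:6]1C1OCCO1`, with a 1,3-dioxolan-2-yl group on C6, so the atom attached to C6 is a carbon flanked by two ring oxygens. The second member is `C[Si](C)(C)[C@H:6]1[C:9](=O)[CH:8]=[C:1]1C(F)(F)F`, with a trimethylsilyl group in that position, so the atom attached to C6 is silicon. C6 is an atom that loses a bond: the change sits directly on one end of the breaking bond, and the rest of the ring is untouched.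

Open questions for these notes. What does the swap do to the barrier? Where on the path does each transition state sit? What happens to the charge at each end of the breaking bond? And where does each step end?

Energies need their convention: energies are given in electronic energy at ωB97M-V/def2-TZVP//B3LYP-D3(BJ)/def2-SVP in the gas phase, unless something else is named, and a barrier is counted from the minimum at the reactant end of the path. On the swap itself, going from the trimethylsilyl member to the 1,3-dioxolan-2-yl member raises the barrier in electronic energy above the minimum at the reactant end of the path at ωB97M-V/def2-TZVP//B3LYP-D3(BJ)/def2-SVP in the gas phase by 6.0 kcal/mol, from 24.9 kcal/mol to 30.9 kcal/mol.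

Next, the two transition states, one member at a time. For this part, by bond order is meant the Wiberg bond order in the IAO basis, by charge the IAO charge, at B3LYP-D3(BJ)/def2-SVP. Where does each saddle point sit along its path? The transition state of the trimethylsilyl member is central, and the transition state of the 1,3-dioxolan-2-yl member is late.

The two ends of C9-C6 are the atoms to look at now. C6 carries the varied group, so it comes up for inspection straight away. What charge sits on it at the saddle point? The charge on C6 at the transition state of the 1,3-dioxolan-2-yl member, -0.26 e, is more positive than that at the transition state of the trimethylsilyl member, -0.50 e. And at the carbonyl end, C9? The charge on C9 at the transition state of the trimethylsilyl member, 0.41 e, and that at the transition state of the 1,3-dioxolan-2-yl member, 0.43 e, are about the same.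

Then the end of the path. The products are `O=[C:9]=[CH:8]/[C:1](=[CH:6]\C1OCCO1)C(F)(F)F` and `C[Si](C)(C)/[CH:6]=[C:1](\[CH:8]=[C:9]=O)C(F)(F)F`, each with C6 now doubly bonded to C1 and the varied group still on C6. For the energy of the whole step, the reaction energy in electronic energy between the minima at the two ends of the path at ωB97M-V/def2-TZVP//B3LYP-D3(BJ)/def2-SVP in the gas phase for the trimethylsilyl member, -1.5 kcal/mol, and that for the 1,3-dioxolan-2-yl member, -1.7 kcal/mol, are about the same.

How far does the effect on the barrier hang on the method? The calculation also holds a barrier for the trimethylsilyl member of 22.8 kcal/mol in electronic energy above the minimum at the reactant end of the path at B3LYP-D3(BJ)/def2-SVP in the gas phase. Next to it stands a barrier for the 1,3-dioxolan-2-yl member of 27.2 kcal/mol in electronic energy above the minimum at the reactant end of the path at B3LYP-D3(BJ)/def2-SVP in the gas phase.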